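The propanoyl member: `CCC(=O)C(C)(C)[c:2]1[n:6][s:4][c:3](=O)[o:1]1>>CCC(=O)C(C)(C)[C:2]#[N+:6][S-:4].O=[C:3]=[O:1]`

The acetoxymethyl member: `CC(=O)OCC(C)(C)[c:2]1[n:6][s:4][c:3](=O)[o:1]1>>CC(=O)OCC(C)(C)[C:2]#[N+:6][S-:4].O=[C:3]=[O:1]`

As drawn, from left to right, either reaction is a loss of carbon dioxide from a 1,3,4-oxathiazol-2-one to a nitrile sulfide.

One change separates the two structures: where the propanoyl member has a propanoyl group, the acetoxymethyl member has an acetoxymethyl group. Everything else is identical, so the labels carry over. Each reactant is a five-membered heterocycle. Going round it: C2, N6, S4, C3, O1, then back to C2. C3 also carries a carbonyl oxygen outside the ring. C2 carries a carbon with two methyl groups, and that same carbon bears the changed group. So the changed group stands on the atom next to C2 and sits on no ring atom itself. In both members C2-O1 breaks and S4-C3 breaks, which opens the ring into two fragments. C3-O1 rises to a double bond, and C3 departs with O1 and its carbonyl oxygen as carbon dioxide. C2, N6 and S4 stay joined in a chain, the nitrile sulfide, with C2-N6 drawn as a triple bond, a positive charge on N6 and a negative charge on S4. The changed group stays in this product, still on the carbon next to C2.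

Every barrier below is an electronic energy in the gas phase; a gap is called only where it is larger than 1.0 kcal/mol; for either member a barrier is the height above the reactant at its lowest located minimum; each structure is the one optimised at B3LYP-D3(BJ)/def2-SVP, whatever the level of its energy.

The propanoyl member's barrier stands at 31.9 kcal/mol and the acetoxymethyl member's at 34.4 kcal/mol at B3LYP-D3(BJ)/def2-SVP: the two lie 2.5 kcal/mol apart, and the propanoyl member has the lower barrier.

At ωB97M-V/def2-TZVP the barrier is 38.6 kcal/mol for the propanoyl member and 41.8 kcal/mol for the acetoxymethyl member; the gap is 3.2 kcal/mol, and the lower barrier is the propanoyl member's.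

The barriers move by +6.7 kcal/mol for the propanoyl member and by +7.4 kcal/mol for the acetoxymethyl member between B3LYP-D3(BJ)/def2-SVP and ωB97M-V/def2-TZVP; the acetoxymethyl member's barrier less the propanoyl member's makes a gap of +2.5 kcal/mol before the change and of +3.2 kcal/mol after, a move of 0.7 kcal/mol.

Taking the counted pairs of the class together, 189 pairs of 157 reactions, 7.5 kcal/mol is the median size of a barrier's move and 0.4 kcal/mol that of a gap's; eight of ten gaps move by 1.0 kcal/mol or less; the order that is called at B3LYP-D3(BJ)/def2-SVP, in 73 pairs, stands at ωB97M-V/def2-TZVP in 71, is turned round in none and is too close to call in 2; the count holds this pair too.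

Where a further pair of the class comes in, the estimate of the gap at ωB97M-V/def2-TZVP is the gap at B3LYP-D3(BJ)/def2-SVP, to within 1.0 kcal/mol in eight cases of ten; against a gap's 0.4 kcal/mol, a barrier's own median move is 7.5 kcal/mol: twice as much or more; these numbers leave aside how near either level comes to the truth.

Worked on this pair: a move of 0.7 kcal/mol, within the 1.0 kcal/mol that eight of ten keep; the pair's order holds: the propanoyl member has the lower barrier at B3LYP-D3(BJ)/def2-SVP and at ωB97M-V/def2-TZVP.

How often such an estimate holds was counted on some computed cases of the class; for further cases it may hold less often.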